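`[CH3:6][OH:7].FC(F)(F)[C:3](C1OCCO1)=[O:8]`

Two groups flank the carbonyl carbon C3 of the ketone `O=C(C1OCCO1)C(F)(F)F`: a trifluoromethyl group and a five-membered dioxolane ring, attached through the ring carbon that lies between its two oxygens. C6 of methanol, `[CH3:6][OH:7]`, carries three hydrogens, and O7 beside it carries one. As drawn, the reaction is `[CH3:6][OH:7].FC(F)(F)[C:3](C1OCCO1)=[O:8]>>[CH2:6]=[O:7].FC(F)(F)[C@H:3](C1OCCO1)[OH:8]`. As drawn, from left to right, this step is an uncatalysed transfer of two hydrogens from an alcohol to a carbonyl group. H6 is one of the hydrogens on C6 and passes from that carbon to the carbonyl carbon: H6-C6 breaks and H6-C3 forms. H7 passes from one oxygen to the other: O7-H7 breaks and H7-O8 forms. C6-O7 rises to a double bond, which gives formaldehyde, `[CH2:6]=[O:7]`, with two hydrogens remaining on C6. C3-O8 drops to a single bond, and O8 becomes the oxygen of a hydroxyl group. C3 in `O[C@@H](C1OCCO1)C(F)(F)F` bears four different groups and is drawn as a stereocentre of one configuration. As its zero a barrier has the separated molecules; all barriers rest on electronic energies from B3LYP-D3(BJ)/def2-SVP; a solvent model enters by single points alone, on the geometries optimised in the gas phase. From the gas phase to a conductor-like polarizable continuum model of acetonitrile this step's barrier goes from 13.8 kcal/mol to 16.0 kcal/mol: the change of medium shifts the barrier by +2.2 kcal/mol. Looking at all 249 counted steps of this class, the shifts centre on a median of +2.4 kcal/mol, with eight of ten inside +1.7 kcal/mol to +3.0 kcal/mol; this step is one of the counted; it lies within that span. When a further step of the class is taken up, add 2.4 kcal/mol to its barrier in the gas phase to estimate the one in the conductor-like model of acetonitrile; that estimate has a margin of 0.7 kcal/mol, the farthest that the span runs from its median; the margin takes up the spread of the shift: how near a continuum model comes to a real solvent is another matter. Taking this step as the case, 13.8 kcal/mol plus 2.4 kcal/mol is 16.2 kcal/mol; in the conductor-like model of acetonitrile the calculation finds 16.0 kcal/mol; the two lie 0.2 kcal/mol apart, inside the margin; without the 2.4 kcal/mol of the rule the gap is 2.2 kcal/mol. On the same geometries the more reliable ωB97M-V/def2-TZVP gives this step a gas-phase barrier of 23.6 kcal/mol.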